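Let's begin with the drawing in front of you: `O=[N+]([O-])c1cccc([C:2]#[CH:3])c1.Cl[B:4](Cl)[Cl:1]>>O=[N+]([O-])c1cccc(/[C:2](=[CH:3]/[Cl:1])[B:4](Cl)Cl)c1`. What sits on the reacting atoms? C2 is bonded to a benzene ring that carries a nitro group in the meta position, C3 carries a single hydrogen, and the two are joined by a triple bond. B4 carries three chlorine atoms, and Cl1 is one of them. The step drawn here, read from left to right, is a haloboration of an alkyne, boron and the halogen adding to one side over four centres. Partner A is `[CH:3]#[C:2]c1cccc([N+](=O)[O-])c1`, which bears C2 and C3, and partner B is `Cl[B:4](Cl)[Cl:1]`, which bears Cl1 and B4.

Now count the changes. Two bonds form, C2-B4 and C3-Cl1, and one breaks, B4-Cl1, while C2-C3 is drawn triple on the left and double on the right. Three questions stand open. Does boron reach carbon while Cl1 is still firmly attached to it? Do the two new bonds grow at the same pace? Where between the two ends of the path does the saddle point stand? Before the answers, a word on terms: by bond order is meant the Wiberg bond order in the IAO basis, at B3LYP-D3(BJ)/def2-SVP.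

Take the geometry. The transition state has lengths of 1.73 Å for C2-B4 and 2.44 Å for C3-Cl1 and 1.92 Å for B4-Cl1 at the transition state. To judge these lengths, you need the ends of the path. The finished bonds appear as C2-B4 at 1.57 Å at the product end of the path and C3-Cl1 at 1.74 Å, and the bond that has to break appears as B4-Cl1 at 1.75 Å at the reactant end of the path.

How far has each bond come? C2-B4 has made 65% of its change in bond order at the transition state. For the other new bond, C3-Cl1 has made 23% of its change in bond order, and for the breaking bond, B4-Cl1 has made 33% of its change in bond order. And the sequence? Along the path C3-Cl1 lags behind C2-B4, and along the path C3-Cl1 and B4-Cl1 change together. Where does that put the saddle point? The path has a single stage, and the transition state is central. What moves there? The structure has a single imaginary frequency of 225i cm-1, and of the stretching of the three forming and breaking bonds in the imaginary mode, C3-Cl1 makes up 62%.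

With the geometry settled, turn to the energies. The setting, unless another is named: electronic energy with zero-point energy, PBE0-D3(BJ)/def2-TZVP//B3LYP-D3(BJ)/def2-SVP, the gas phase, with a barrier measured from the complex of the two partners. How high is the climb? The calculation gives a 21.0 kcal/mol barrier in electronic energy with zero-point energy above the complex of the two partners at PBE0-D3(BJ)/def2-TZVP//B3LYP-D3(BJ)/def2-SVP in the gas phase. What does it cost to bend each partner into shape? The electronic distortion energy of partner B at B3LYP-D3(BJ)/def2-SVP in the gas phase, 28.2 kcal/mol, is larger than that of partner A, 16.3 kcal/mol. Here the interaction between the bent partners comes in, and the 16.3 kcal/mol of electronic energy to distort partner A, the 28.2 kcal/mol of electronic energy to distort partner B and the electronic interaction energy of -28.0 kcal/mol between them add up to the barrier of 16.5 kcal/mol in electronic energy above the separated molecules at B3LYP-D3(BJ)/def2-SVP in the gas phase. Where does the step end? It closes with a reaction energy of -13.3 kcal/mol in electronic energy with zero-point energy between the minima at the two ends of the path at PBE0-D3(BJ)/def2-TZVP//B3LYP-D3(BJ)/def2-SVP in the gas phase.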